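`Cl[C:7]#[N+:8][O-:4].O=[N+]([O-])/[CH:5]=[CH:1]/C1CC1>>O=[N+]([O-])[C@@H:5]1[C:7](Cl)=[N:8][O:4][C@H:1]1C1CC1`

`Cl[C:7]#[N+:8][O-:4].CC/[CH:1]=[CH:5]/[N+](=O)[O-]>>CC[C@H:1]1[O:4][N:8]=[C:7](Cl)[C@@H:5]1[N+](=O)[O-]`

One class holds both reactions shown: taken from left to right as drawn, either one is a 1,3-dipolar cycloaddition of a nitrile oxide to an alkene.

Same in both members: the left-hand side holds the nitrile oxide, a chain of chlorine, C7, N8 and O4, with a triple bond between C7 and N8, a formal plus charge on N8 and a formal minus charge on O4. Beside it stands an alkene with a double bond between C5 and C1 and a nitro group on C5. The right-hand side is one molecule, with a ring of five atoms running C1, O4, N8, C7, C5 and back to C1. Two bonds form, C7-C5 and O4-C1, and these close the ring. C7-N8 drops to a double bond, and C5-C1 drops to a single bond. No bond between labelled atoms is gone outright, and the formal charges on N8 and O4 are absent on the right-hand side.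

The one group that changes: cyclopropyl in the cyclopropyl member, ethyl in the ethyl member. It sits on C1 on each side, directly on an atom whose bonds change. On the left-hand side, C1 is the alkene carbon opposite C5. On the right-hand side, C1 is the ring carbon bonded to O4 and C5.

The reaction energies compared are electronic ones, from the single level B3LYP-D3(BJ)/def2-SVP; two reaction energies within 1.0 kcal/mol of each other are too close to call; otherwise the more negative one is named as the lower; the structures of reactants and products were optimised once, in the gas phase, and both media use them; either member's reaction energy is a difference between the separate, relaxed molecules of the two sides: right-hand side less left-hand side.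

In the gas phase, -47.9 kcal/mol is computed as the reaction energy of the cyclopropyl member, -50.3 kcal/mol as that of the ethyl member; the ethyl member's reaction energy is the lower of the two, by 2.4 kcal/mol.

The cyclopropyl member has a reaction energy of -47.1 kcal/mol in a conductor-like polarizable continuum model of toluene, the ethyl member one of -49.7 kcal/mol; the difference comes to 2.6 kcal/mol, and the lower value belongs to the ethyl member.

The ethyl member's reaction energy less the cyclopropyl member's equals the energy of an exchange on paper, in which the ethyl member's reaction runs forwards and the cyclopropyl member's backwards.

Putting the conductor-like model of toluene in place of the gas phase shifts the cyclopropyl member's reaction energy by +0.8 kcal/mol and the ethyl member's by +0.6 kcal/mol; the difference between the two changes by 0.2 kcal/mol, from -2.4 kcal/mol to -2.6 kcal/mol.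

The count for this class covers 865 pairs built from 961 reactions: a pair's difference changes by a median of 0.3 kcal/mol, against 0.4 kcal/mol for a reaction energy alone, both as sizes; in eight pairs out of ten the change is 0.7 kcal/mol or less; a lower member can be named in the gas phase in 624 pairs: in the conductor-like model of toluene the same member is lower in 589, the other in none, and the call is too close in 35; this pair was itself counted.

Looking ahead to the next pair of this class, take the difference as it stands in the gas phase and use that value in the conductor-like model of toluene: eight pairs out of ten stay within 0.7 kcal/mol; the ranking is kept in 589 of 624 ranked pairs; single reaction energies are shifted more, but less than twice as much: 0.4 kcal/mol against 0.3 kcal/mol in the median; what is measured is the change of medium, not the error of the continuum model.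

For this pair the rule is off by 0.2 kcal/mol, a miss within the 0.7 kcal/mol that covers eight pairs in ten; the ethyl member stays the lower member, in the gas phase and in the conductor-like model of toluene.

How often such an estimate holds was counted on some computed cases of the class; for further cases it may hold less often.

With the geometries unchanged, a better level, ωB97M-V/def2-TZVP, gives gas-phase reaction energies of -55.3 kcal/mol for the cyclopropyl member and -57.1 kcal/mol for the ethyl member.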